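`CC[S@@:4](=O)[O:3][CH2:6][C:1]#[C:8]CC(=O)OC`

The ring to look at has five atoms, S4, O3, C6, C1 and C8, in the step drawn as `CC[S@@:4](=O)[O:3][CH2:6][C:1]#[C:8]CC(=O)OC>>CC[S@@:4](=O)(=[O:3])[C:8](CC(=O)OC)=[C:1]=[CH2:6]`. The step drawn here, read from left to right, is a [2,3] rearrangement of a propargyl sulfinate to an allenyl sulfone.

What do the structures demand? In the reactant, S4 carries an ethyl group and a second oxygen, and it is joined through O3 to the methylene carbon C6. C6 stands on C1, C1 is triple-bonded to C8, and C8 carries a methylene group that leads to the ester group. In the product S4 stands on C8, so C8-S4 forms and C6-O3 breaks. C1-C6 rises to a double bond, O3-S4 rises to a double bond, and C8-C1 is drawn triple on the left and double on the right.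

Does the new bond to sulfur form while C6-O3 still stands, and how long is each at the saddle point? The saddle point shows 1.94 Å for C8-S4 and 1.62 Å for C6-O3 at the transition state. The two ends of the path offer points of comparison: C6-O3 measuring 1.43 Å at the reactant end of the path and C8-S4 measuring 1.82 Å at the product end of the path. The structure has a single imaginary frequency of 179i cm-1. Which bond moves in that mode? Of the stretching of the two forming and breaking bonds in the imaginary mode, C6-O3 makes up 79%.

On what common scale can two different bonds be compared? Here, by bond order is meant the Wiberg bond order in the IAO basis, by charge the IAO charge, at B3LYP-D3(BJ)/def2-SVP. Which of the two has come further? C8-S4 is further along than C6-O3 at the transition state. In numbers, C8-S4 has made 85% of its change in bond order at the transition state, and C6-O3 has made 27% of its change in bond order. Where between reactant and product does this point lie? On average the two forming and breaking bonds stand at 56% of their change in bond order, and the transition state is central.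

Where does the charge go as sulfur bonds to carbon? The calculation places S4 with a charge of 1.22 e at the reactant end of the path and S4 with a charge of 1.65 e at the transition state. On the carbon side of the new bond stand C8 with a charge of -0.03 e at the reactant end of the path and C8 with a charge of -0.20 e at the transition state.

Two energies remain to be asked for, and unless the sentence names something else, read every energy as free energy (harmonic, 1 atm) at PBE0-D3(BJ)/def2-TZVP on geometries from B3LYP-D3(BJ)/def2-SVP in the gas phase and every barrier as measured from the reactant at its lowest located minimum. How high is the pass? The calculation gives a 23.8 kcal/mol barrier in free energy (harmonic, 1 atm) above the reactant at its lowest located minimum at PBE0-D3(BJ)/def2-TZVP//B3LYP-D3(BJ)/def2-SVP in the gas phase. Where does the step end? It ends with a reaction energy of -16.4 kcal/mol in free energy (harmonic, 1 atm) between the reactant and the product, each at its lowest located minimum at PBE0-D3(BJ)/def2-TZVP//B3LYP-D3(BJ)/def2-SVP in the gas phase.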